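A: The forecaster thought of a single class of reaction at first sight of the structures. The step, as drawn: `F/[C:6](=[CH:8]\CCCC[CH:1]=[CH2:2])[CH:3]=[CH2:9]>>F[C:6]1=[CH:3][CH2:9][CH2:2][C@@H:1]2CCCC[C@H:8]21`. As drawn, from left to right, this step is an intramolecular Diels-Alder reaction.

B: Walk me through the atoms before anything else. What is bonded to what?

A: C9, C3, C6 and C8 make up the diene. C6 carries the fluorine and C8 carries the chain. That chain runs through four methylene groups to C1, and C1 is doubly bonded to the terminal carbon C2. Bonds C8-C1 and C9-C2 form. C6-C3 rises to a double bond, while C8-C6, C3-C9 and C1-C2 each drop to a single bond. The product holds two six-membered rings that share one bond, and the ring fusion on this path is trans.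

B: What did the forecaster make of the two partners in electronic terms?

A: It reasoned that the alkene was plain and unactivated. It thought the fluorine would activate the diene only weakly. The forecaster concluded that no strong polarization should be present.

B: Then how should the two forming bonds compare at the saddle point?

A: The forecaster argued that the tether should favour C8-C1 because that bond would close the ring built from the chain. It reasoned that the fluorine should push electron density toward C9 and slightly favour C9-C2, but the premise is mistaken, since a fluorine on C6 donates toward C8. On that premise, the two effects were expected largely to cancel. Both bonds should then be of similar length, with C8-C1 somewhat shorter.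

B: And what should fix the height of the barrier?

A: The forecaster judged that the intrinsic cost of a thermal reaction of an unactivated alkene would mainly set it. It reasoned that a free-energy barrier would remain because the tether still had to be folded.

B: What look did it give the transition state?

A: The forecaster concluded that the transition state would be central, with the forming bonds in the range of a central pericyclic structure.

B: Good. Now to the calculation, starting with the energy.

A: The setting, unless another is named: free energy (harmonic, 1 atm), ωB97M-V/def2-TZVP//B3LYP-D3(BJ)/def2-SVP, the gas phase, with a barrier measured from the minimum at the reactant end of the path. The calculation gives a 28.9 kcal/mol barrier in free energy (harmonic, 1 atm) above the minimum at the reactant end of the path at ωB97M-V/def2-TZVP//B3LYP-D3(BJ)/def2-SVP in the gas phase. The blind forecast of 29.5 kcal/mol for the barrier in free energy (harmonic, 1 atm) above the minimum at the reactant end of the path at ωB97M-V/def2-TZVP//B3LYP-D3(BJ)/def2-SVP in the gas phase was 0.6 kcal/mol too high, which counts as a hit.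

B: And the energy between the two ends?

A: The step comes with a -29.9 kcal/mol reaction energy in free energy (harmonic, 1 atm) between the minima at the two ends of the path at ωB97M-V/def2-TZVP//B3LYP-D3(BJ)/def2-SVP in the gas phase.

B: Now the geometry, one forming bond at a time.

A: The optimised structure has a C8-C1 distance of 2.32 Å at the transition state. The forecast of 2.20 Å for C8-C1 was 0.12 Å too short, which counts as a hit. For the second forming bond it has a C9-C2 distance of 2.20 Å. The forecast of 2.30 Å for C9-C2 was 0.10 Å too long, which counts as a hit. But the guess that C8-C1 would be the shorter of the two bonds does not hold.

B: Where do those two distances end up?

A: The path closes with a C8-C1 distance of 1.55 Å at the product end of the path and a C9-C2 distance of 1.54 Å.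

B: Is this a single saddle point on a single path?

A: The path runs in one stage. The saddle point has a single imaginary frequency of 503i cm-1.

B: How is that motion shared out?

A: Of the stretching of the two forming bonds in the imaginary mode, C8-C1 makes up 39%, and of the stretching of the two forming bonds in the imaginary mode, C9-C2 makes up 61%.

B: That leaves the electronic look of the saddle point.

A: The bond orders are of Wiberg's kind, in the IAO basis and the charges are IAO charges, at B3LYP-D3(BJ)/def2-SVP. Across the diene, the saddle point carries a bond order of 1.33 for C6-C3 at the transition state and a bond order of 1.46 for C8-C6. Next come a bond order of 1.50 for C3-C9 and a bond order of 1.53 for C1-C2. For the forming bonds, the bond order of C8-C1 at the transition state, 0.32, is smaller than that of C9-C2, 0.39.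

B: And measured against the product?

A: C8-C1 has covered 32% of the way to its product bond order at the transition state, and C9-C2 has covered 39% of the way to its product bond order.

B: So where on the path does the saddle point stand?

A: The two forming bonds have made 36% of their change in bond order on average. The blind forecast that the transition state would be central does not hold: this is an early transition state.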